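The question: for the step `CS(=O)(=O)[N:6]=[N+:4]=[N-:8].COC[C:1](C(=O)OC)=[CH2:2]>>COC[C@:1]1(C(=O)OC)[N:8]=[N:4][N:6](S(C)(=O)=O)[CH2:2]1`, where partner A is `CS(=O)(=O)[N:6]=[N+:4]=[N-:8]`, which bears N4, N6 and N8, and partner B is `[CH2:2]=[C:1](COC)C(=O)OC`, which bears C1 and C2, how high is the barrier, how long are the two forming bonds at the transition state, and how far along the path does that transition state stand?

The forecaster reasoned that the ester group would make the double bond of partner B electron-poor. It expected the filled orbital of partner A to meet the empty orbital of partner B. The forecaster reasoned that the empty orbital should be concentrated on C2 and that the filled orbital should be concentrated on N6. It concluded that N6 should join C2 and that N8 should join C1. It expected N6-C2 to be the shorter of the two distances at the transition state. The forecaster argued that N8-C1 should stay long, since C1 carries two groups and the orbital match there should be weaker.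

For the height of the barrier, the forecaster reasoned that the s-cis path would keep the ester group conjugated with the double bond and would lower the empty orbital. It judged that the strong acceptor on the dipole and the electron-poor alkene should reduce the barrier somewhat, while the substitution at C1 should raise it a little. It expected a height typical of azide additions to activated alkenes.

For the look of the transition state, the forecaster expected the carbon-carbon bond to be only slightly stretched and the azide to be only partly bent. It concluded that the transition state would lie about midway, neither clearly early nor late.

The step drawn here, read from left to right, is a 1,3-dipolar cycloaddition of an azide to an alkene. The drawn product holds a five-membered ring of N6, N4, N8, C1 and C2. N6 carries the sulfonyl group, while C1 carries the ester group and the methoxymethyl group. N6-C2 and N8-C1 are the two bonds that form, and C2-C1 and N6-N4 each drop to a single bond. Along the path the bonds change in one stage.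

The saddle point of this path, with its ring of five reacting atoms and with the ester carbonyl group s-cis to the C2-C1 double bond, carries a single imaginary frequency of 373i cm-1. Its optimised structure has an N6-C2 distance of 2.04 Å at the transition state. The forecast of 2.08 Å for N6-C2 was 0.04 Å too long, which counts as a hit. The other forming bond appears as an N8-C1 distance of 2.28 Å. The forecast of 2.36 Å for N8-C1 was 0.08 Å too long, which counts as a hit. Both take part in the motion across the saddle point: N6-C2 makes up 49% of the stretching of the two forming bonds in the imaginary mode, and N8-C1 makes up 51% of the stretching of the two forming bonds in the imaginary mode. The finished ring has an N6-C2 distance of 1.47 Å at the product end of the path and an N8-C1 distance of 1.51 Å.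

How far along is the saddle point, then? By bond order is meant the Wiberg bond order in the IAO basis, by charge the IAO charge, at B3LYP-D3(BJ)/def2-SVP. The two new bonds appear as N6-C2 with a bond order of 0.39 at the transition state and N8-C1 with a bond order of 0.29. The bonds already present in the partners stand as N6-N4 with a bond order of 1.38, N4-N8 with a bond order of 2.16 and C2-C1 with a bond order of 1.47. The two forming bonds have made 35% of their change in bond order on average. The blind forecast that the transition state would be central does not hold: the saddle point is early.

That leaves the energies. What follows is electronic energy with zero-point energy at PBE0-D3(BJ)/def2-TZVP on geometries from B3LYP-D3(BJ)/def2-SVP in the gas phase wherever nothing else is named, with each barrier counted from the separated molecules. The step as a whole has a reaction energy in electronic energy with zero-point energy between the separate, relaxed molecules of the two sides at PBE0-D3(BJ)/def2-TZVP//B3LYP-D3(BJ)/def2-SVP in the gas phase that comes to -23.3 kcal/mol. How is the climb to the saddle point made up? The 24.1 kcal/mol of electronic energy to distort partner A, the 9.2 kcal/mol of electronic energy to distort partner B and the electronic interaction energy of -23.7 kcal/mol between them add up to the barrier of 9.6 kcal/mol in electronic energy above the separated molecules at B3LYP-D3(BJ)/def2-SVP in the gas phase. The height itself depends on the method applied to those structures. On the geometries optimised at B3LYP-D3(BJ)/def2-SVP, the saddle point's and those of the minima on both sides, the barrier in electronic energy with zero-point energy above the separated molecules in the gas phase comes to 11.0 kcal/mol at B3LYP-D3(BJ)/def2-SVP, 10.1 kcal/mol at B3LYP-D3(BJ)/6-31G(d), 16.4 kcal/mol at ωB97X-D/6-311+G(d,p), 15.6 kcal/mol at ωB97X-D/def2-SVP and 16.2 kcal/mol at PBE0-D3(BJ)/def2-TZVP. The blind forecast of 16.5 kcal/mol for the barrier in electronic energy with zero-point energy above the separated molecules at PBE0-D3(BJ)/def2-TZVP//B3LYP-D3(BJ)/def2-SVP in the gas phase was 0.3 kcal/mol too high, which counts as a hit.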